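We start with the groups drawn on `CC(=O)[C:7](=[CH2:6])[CH2:2][S:9][C:5]#[N:3]`. C7 carries the acetyl group and a double bond to the methylene end C6. C2 is a methylene joined to C7 and to S9. S9 carries the cyano group, with C5 triple-bonded to N3. On the other side of the board we write `CC(=O)[C:7]([CH2:6][N:3]=[C:5]=[S:9])=[CH2:2]`, where N3 sits on C6 and the chain runs from N3 through C5 to S9.

As drawn, from left to right, this step is a [3,3]-sigmatropic rearrangement of an allylic cyanate or thiocyanate to an isocyanate or isothiocyanate.

Reading across the two drawings, N3-C6 forms and S9-C2 breaks. C7-C6 drops to a single bond, C2-C7 rises to a double bond, C5-N3 drops to a double bond, and C5-S9 rises to a double bond.

What would one expect from these structures alone? The forecaster pictured the path in one stage, through a single cyclic transition state with no intermediate. The forecaster reasoned that S9-C2 would be long and weak and would stretch readily. It argued that the nitrile nitrogen would be a poor nucleophile until the bond at sulfur had loosened. The forecaster concluded that S9-C2 would change before N3-C6. The forecaster thought that conjugation of the acetyl group would help a little at C7 and that its pull on C6 would hurt a little. It concluded that the two effects would roughly cancel. The forecaster inferred a single value for the barrier from that balance. The forecaster reasoned that a shift toward the more stable isothiocyanate would give a central transition state.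

Now we walk the path, and we agree on our terms as we set off. Barriers are counted from the minimum at the reactant end of the path; unless something else is named they are given in electronic energy, in the gas phase, at B3LYP-D3(BJ)/def2-SVP. Also, the charges are IAO charges and the bond orders are of Wiberg's kind, in the IAO basis.

We put a finger on N3-C6 and S9-C2: at 2% of the stretch of the path in which the bonds change the electronic energy at B3LYP-D3(BJ)/def2-SVP in the gas phase is 6.8 kcal/mol above the minimum at the reactant end of the path, with N3-C6 at 2.67 Å (bond order 0.03), S9-C2 at 1.97 Å (0.86).

Where does the transition state lie? The transition state lies at 45% of the stretch of the path in which the bonds change.

The blind forecast that the transition state would be central holds: judged by how far the bond changes have come at the transition state, 48% on average (under 40% early, over 60% late), the transition state is central; the per cent of the stretch says where it lies on the way, which is another measure.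

The climb to that saddle point comes out as a 27.5 kcal/mol barrier in electronic energy above the minimum at the reactant end of the path at ωB97M-V/def2-TZVP//B3LYP-D3(BJ)/def2-SVP in the gas phase. Beside it we write a 19.3 kcal/mol barrier in electronic energy above the minimum at the reactant end of the path at B3LYP-D3(BJ)/def2-SVP in the gas phase.

The blind forecast of 27.0 kcal/mol for the barrier in electronic energy above the minimum at the reactant end of the path at B3LYP-D3(BJ)/def2-SVP in the gas phase was 7.7 kcal/mol too high.

We now compare the two drawn bonds at the saddle point: at the transition state, S9-C2 is further along than N3-C6. On the board we mark the midpoints of both bonds: S9-C2 reaches half of its change at 37% of the stretch of the path in which the bonds change, and N3-C6 reaches half of its change at 54% of that stretch.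

As for the sequence along the path, the blind forecast that S9-C2 would change before N3-C6 along the path has the numbers leaning its way: they put S9-C2 ahead, though not by enough on every measure for a firm call.

The forecast that the path would run in one stage holds: along the path the bonds change in one stage.

Once more we read N3-C6 and S9-C2: at 99% of the stretch of the path in which the bonds change the electronic energy at B3LYP-D3(BJ)/def2-SVP in the gas phase is 0.7 kcal/mol above the minimum at the reactant end of the path, with N3-C6 at 1.50 Å (bond order 0.91), S9-C2 at 3.16 Å (0.03).

The point at 99% of that stretch is not the path's end: its energy stands 9.2 kcal/mol above the minimum at the product end of the path.

The calculation gives a -8.5 kcal/mol reaction energy in electronic energy between the minima at the two ends of the path at B3LYP-D3(BJ)/def2-SVP in the gas phase. On the same geometries the more reliable ωB97M-V/def2-TZVP gives this step a reaction energy of -0.1 kcal/mol.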